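`CC(=O)[C:3]#[N+:1][O-:7].O=C/[CH:9]=[CH:8]/c1ccco1`

Look at the ring of five atoms in which everything happens at the saddle point: C3, N1 and O7 come from `CC(=O)[C:3]#[N+:1][O-:7]`, while C9 and C8 come from `O=C/[CH:9]=[CH:8]/c1ccco1`. You can read the bookkeeping straight off the drawings. C3-C9 forms and O7-C8 forms, and these two new bonds tie the two molecules into `CC(=O)[C:3]1=[N:1][O:7][C@@H:8](c2ccco2)[C@@H:9]1C=O`. What do the old bonds pay for that? C3-N1, drawn triple in the starting material, is drawn double in the product, and C9-C8 drops to a single bond. Note also where the groups end up. C3 keeps its acetyl group, C9 carries the aldehyde group, and C8 carries the furyl ring next to the new bond to O7.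

Now you need an energy, and with it a convention: energies are given in electronic energy at B3LYP-D3(BJ)/def2-SVP in the gas phase, unless something else is named, and a barrier is counted from the separated molecules. The saddle point and the minima on both sides were optimised at this level, and every other level you meet below is a single point on those structures.

How high is the climb at the geometry's own level? The calculation finds a 4.9 kcal/mol barrier in electronic energy above the separated molecules at B3LYP-D3(BJ)/def2-SVP in the gas phase. And what lies on the far side? You land at a reaction energy in electronic energy between the separate, relaxed molecules of the two sides at B3LYP-D3(BJ)/def2-SVP in the gas phase that comes to -37.5 kcal/mol.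

Keep the basis set and exchange the functional: what does the barrier come to? The single points return a 5.2 kcal/mol barrier in electronic energy above the separated molecules at PBE0-D3(BJ)/def2-SVP//B3LYP-D3(BJ)/def2-SVP in the gas phase. Set against the starting level, going from B3LYP-D3(BJ)/def2-SVP to PBE0-D3(BJ)/def2-SVP//B3LYP-D3(BJ)/def2-SVP, in electronic energy in the gas phase, moves the barrier, counted from the separated molecules, by 0.2 kcal/mol, which counts as about the same. For the product side this level has a reaction energy in electronic energy between the separate, relaxed molecules of the two sides at PBE0-D3(BJ)/def2-SVP//B3LYP-D3(BJ)/def2-SVP in the gas phase that comes to -44.5 kcal/mol.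

Then the third level, which differs in both functional and basis set. What does it make of the same saddle point? Here you get a 12.8 kcal/mol barrier in electronic energy above the separated molecules at ωB97X-D/def2-TZVP//B3LYP-D3(BJ)/def2-SVP in the gas phase. The product side comes out with a reaction energy in electronic energy between the separate, relaxed molecules of the two sides at ωB97X-D/def2-TZVP//B3LYP-D3(BJ)/def2-SVP in the gas phase that comes to -40.5 kcal/mol. How does that barrier stand against the one you began with? In the computed values, going from B3LYP-D3(BJ)/def2-SVP to ωB97X-D/def2-TZVP//B3LYP-D3(BJ)/def2-SVP, in electronic energy in the gas phase, raises the barrier, counted from the separated molecules, by 7.8 kcal/mol.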